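Look at what each partner carries on its reacting atoms. `O=[C:6]=[CH2:5]` is plain ketene: its end carbon C5 bears two hydrogens and is double-bonded to the middle carbon C6, which holds the oxygen of the molecule by a second double bond. `BrC=[C:7]=[O:2]` is bromoketene: its middle carbon C7 is double-bonded to the oxygen O2 on one side and, on the other, to a carbon bearing one bromine and one hydrogen. So the bromine stands one atom away from C7, and it is the one group other than hydrogen anywhere in the two molecules.

The whole change is written `O=[C:6]=[CH2:5].BrC=[C:7]=[O:2]>>O=[C:6]1[CH2:5]/[C:7](=C\Br)[O:2]1`. C5-C7 forms, joining the methylene end of ketene to the middle carbon of bromoketene, and C6-O2 forms, joining the middle carbon of ketene to the oxygen of bromoketene. In the same step C5-C6 drops to a single bond and C7-O2 drops to a single bond.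

The product `O=[C:6]1[CH2:5]/[C:7](=C\Br)[O:2]1` is a cyclic ester with a four-membered ring of three carbons and one oxygen. The oxygen that ketene brought stays on C6, outside the ring, which makes C6 the carbonyl carbon of the ester. C5 is now a ring carbon between C6 and C7, with its two hydrogens still on it. O2 is the ring oxygen, bonded to C6 and C7. C7 keeps its double bond to the bromine-bearing carbon, which now stands outside the ring and still carries its bromine and its hydrogen. The bromine thus ends up on an alkene carbon attached to the ring, one atom away from C7, just as it stood in bromoketene.

This reaction's class has a card, which rests on 47 reactions of our own computing; each is, as drawn, a [2+2] cycloaddition of two ketenes to a 4-alkylidene beta-lactone (the diketene type), and has a path that joins its two ends; all of them pair two ketenes with at most one group each, and have a halogen as their varied group. A barrier counts from the separated molecules; all energies are electronic, at ωB97M-V/def2-TZVP//B3LYP-D3(BJ)/def2-SVP in the gas phase. The card's barriers have a median of 13.7 kcal/mol; eight of ten lie between 9.3 kcal/mol and 18.6 kcal/mol. As an estimate for a member left out, the median of the others has a mean absolute error of 2.9 kcal/mol; for 40% of the members it lies within two kcal/mol. The card's estimate for this reaction, made without it, comes to 13.6 kcal/mol. Its calculated barrier is 15.5 kcal/mol. That lies inside the span of the card's middle eight tenths. The estimate came out 1.9 kcal/mol too low, a miss smaller than the card's mean error of 2.9 kcal/mol. At the saddle point, for C5-C7 eight of ten of the card's reactions have 1.64 Å to 1.92 Å, the card estimates 1.79 Å, and the calculation gives 1.64 Å; for C6-O2 eight of ten of the card's reactions have 2.35 Å to 2.60 Å, the card estimates 2.45 Å, and the calculation gives 2.42 Å. By how far its bonds have changed, this is a central transition state.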